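`N#Cc1ccc([C:3](=[CH:6]/[CH:4]=[CH2:2])/[CH:7]=[CH:10]\[CH3:9])cc1`

An aryl ring bearing a cyano group stands on C3, the central carbon of the seven-carbon chain C9, C10, C7, C3, C6, C4, C2. Neither reacting carbon carries that ring: C9 is a methyl carbon on C10, and C2 is a methylene end joined by a double bond to C4. The step as drawn is `N#Cc1ccc([C:3](=[CH:6]/[CH:4]=[CH2:2])/[CH:7]=[CH:10]\[CH3:9])cc1>>N#Cc1ccc([C:3](/[CH:6]=[CH:4]\[CH3:2])=[CH:7]/[CH:10]=[CH2:9])cc1`. Stripped of labels, both sides are one molecule, `C=C/C=C(\C=C/C)c1ccc(C#N)cc1`. H9-C9 breaks and H9-C2 forms. C9-C10, C7-C3 and C6-C4 each rise to a double bond, while C10-C7, C3-C6 and C4-C2 each drop to a single bond.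

The step drawn here, read from left to right, is a [1,7]-sigmatropic hydrogen shift.

From the structures alone, the forecaster pictured a concerted passage with no intermediate. The forecaster reasoned that the chain would coil into a shallow helix to bring C9 within reach of C2. That twist should cost some conjugation, and the old carbon-hydrogen bond should be largely broken before the new one could form. The aryl ring on C3 should shift the barrier only slightly. The forecaster inferred that the reaction would be degenerate because the product would have the constitution of the reactant.

Unless something else is named, an energy here is an electronic energy at ωB97M-V/def2-TZVP on geometries from B3LYP-D3(BJ)/def2-SVP in the gas phase, and a barrier is counted from the reactant at its lowest located minimum. How high is the saddle point? The step has a barrier in electronic energy above the reactant at its lowest located minimum at ωB97M-V/def2-TZVP//B3LYP-D3(BJ)/def2-SVP in the gas phase that comes to 27.3 kcal/mol. The blind forecast of 24.0 kcal/mol for the barrier in electronic energy above the reactant at its lowest located minimum at ωB97M-V/def2-TZVP//B3LYP-D3(BJ)/def2-SVP in the gas phase lies 3.3 kcal/mol under the calculated value.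

With zero-point energy included, the step has a barrier in electronic energy with zero-point energy above the reactant at its lowest located minimum at ωB97M-V/def2-TZVP//B3LYP-D3(BJ)/def2-SVP in the gas phase that comes to 25.1 kcal/mol. Going from electronic energy to electronic energy with zero-point energy at B3LYP-D3(BJ)/def2-SVP in the gas phase lowers the barrier, counted from the reactant at its lowest located minimum, by 2.2 kcal/mol. Enthalpy comes next, and here the step shows a barrier in enthalpy above the reactant at its lowest located minimum at ωB97M-V/def2-TZVP//B3LYP-D3(BJ)/def2-SVP in the gas phase that comes to 24.1 kcal/mol. Going from electronic energy to enthalpy at B3LYP-D3(BJ)/def2-SVP in the gas phase lowers the barrier, counted from the reactant at its lowest located minimum, by 3.2 kcal/mol.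

The free energy of activation is the free-energy difference between the saddle point and the reactant at its lowest located minimum. With harmonic vibrations, the step has a barrier in free energy (harmonic, 1 atm) above the reactant at its lowest located minimum at ωB97M-V/def2-TZVP//B3LYP-D3(BJ)/def2-SVP in the gas phase that comes to 27.0 kcal/mol. Going from electronic energy to free energy (harmonic, 1 atm) at B3LYP-D3(BJ)/def2-SVP in the gas phase moves the barrier, counted from the reactant at its lowest located minimum, by 0.2 kcal/mol, which counts as about the same. Treating the low modes after Grimme brings a barrier in free energy (low modes after Grimme, 1 atm) above the reactant at its lowest located minimum at ωB97M-V/def2-TZVP//B3LYP-D3(BJ)/def2-SVP in the gas phase that comes to 26.8 kcal/mol. The molar standard state brings a barrier in free energy (harmonic, 1 M) above the reactant at its lowest located minimum at ωB97M-V/def2-TZVP//B3LYP-D3(BJ)/def2-SVP in the gas phase that comes to 27.0 kcal/mol. With the low modes after Grimme on that standard state, the step has a barrier in free energy (low modes after Grimme, 1 M) above the reactant at its lowest located minimum at ωB97M-V/def2-TZVP//B3LYP-D3(BJ)/def2-SVP in the gas phase that comes to 26.8 kcal/mol.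

What remains is where the step leads. The path has a reaction energy in electronic energy between the minima at the two ends of the path at ωB97M-V/def2-TZVP//B3LYP-D3(BJ)/def2-SVP in the gas phase that comes to 0.0 kcal/mol. It also has a reaction energy in electronic energy between the minima at the two ends of the path at B3LYP-D3(BJ)/def2-SVP in the gas phase that comes to 0.0 kcal/mol. The two sides have a reaction energy in electronic energy between the separate, relaxed molecules of the two sides at ωB97M-V/def2-TZVP//B3LYP-D3(BJ)/def2-SVP in the gas phase that comes to 0.0 kcal/mol. The blind forecast of 0.0 kcal/mol for the reaction energy in electronic energy between the separate, relaxed molecules of the two sides at ωB97M-V/def2-TZVP//B3LYP-D3(BJ)/def2-SVP in the gas phase is exactly the calculated value and counts as a hit.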